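Which bonds change in this step, and how far can its computed barrier guide an estimate for a further step of its class? In `c1ccc([C:5](=[O:7])[SiH3:3])cc1>>c1ccc([C:5][O:7][SiH3:3])cc1`, C5 on the left bears a phenyl ring, O7 through a double bond and Si3 through a single bond, and Si3 bears three hydrogens. The step drawn here, read from left to right, is a 1,2-shift of silicon from carbon to oxygen in an acylsilane. O7 has no partner other than C5 in the reactant. The new bond is Si3-O7, and Si3-C5 breaks. C5-O7 drops to a single bond. In the product, O7 stands between C5 and Si3 with two single bonds. C5 there has two neighbours, O7 and the ring carbon, carries no hydrogen and bears no formal charge. No structure was relaxed in a solvent model: each such model acts on the gas-phase geometries as they are; the barriers told here are electronic energies, all at B3LYP-D3(BJ)/def2-SVP; every barrier is taken from the reactant at its lowest located minimum. This step's barrier is 35.0 kcal/mol in the gas phase and 35.4 kcal/mol in a conductor-like polarizable continuum model of toluene, a shift of +0.4 kcal/mol with the change of medium. With 105 steps of this class counted, a median shift of +0.5 kcal/mol is found, and a span of +0.1 kcal/mol to +0.9 kcal/mol for eight of ten; this step belongs to those counted and lies within that span. As for a further step of this class, add 0.5 kcal/mol to the value in the gas phase, and the result estimates that step's barrier in the conductor-like model of toluene; the margin on that is 0.4 kcal/mol (so far does the span reach from its median); the margin is as wide as the shift scatters in the class and says nothing of a model's accuracy; more than half of the median shift is margin here (0.4 kcal/mol of 0.5 kcal/mol): the direction carries to a further step, the size much less so. With this step's own numbers the rule reads 35.0 kcal/mol plus 0.5 kcal/mol, or 35.5 kcal/mol; the calculation in the conductor-like model of toluene gives 35.4 kcal/mol, and that leaves 0.1 kcal/mol, inside the margin; with nothing added the gap would be 0.4 kcal/mol.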